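`[cH:4]1[cH:9][n:8][n:7][cH:5][n:3]1.[CH2:6]=[CH2:1]>>[CH:4]1=[N:3][C@@H:5]2[N:7]=[N:8][C@H:9]1[CH2:6][CH2:1]2`

`[cH:4]1[cH:9][n:8][n:7][cH:5][n:3]1.CC(C)(C)OC(=O)[CH:1]=[CH2:6]>>CC(C)(C)OC(=O)[C@H:1]1[C@@H:5]2[N:7]=[N:8][C@@H:9]([CH:4]=[N:3]2)[CH2:6]1`

The pair shown is made of two reactions of a single class: each time, from left to right as drawn, a Diels-Alder reaction of an azine with an alkene or allene.

The single change between the two reactions stands on C1: the hydrogen member has a hydrogen atom there, the tert-butoxycarbonyl member a tert-butoxycarbonyl group. The left-hand side of each reaction holds two molecules. One is the same six-membered azine ring in both members, its atoms running C4, C9, N8, N7, C5, N3. The other is an alkene with the double bond C6-C1, which in the hydrogen member is ethene. The right-hand side of each reaction holds one bicyclic molecule, in which C5 and C9 are joined by three bridges of two atoms each: N7 and N8, N3 and C4, C1 and C6. Two bonds are new on the right-hand side: C9-C6 forms, and C5-C1 forms. No atom pair of the left-hand side has lost its bond. C6-C1 drops to a single bond. In the ring, C9-N8, N7-C5, C4-C9 and C5-N3 each drop to a single bond, and N8-N7 and C4-N3 each rise to a double bond. The tert-butoxycarbonyl group stands on an atom whose bonds change, on both sides of the reaction. On the left-hand side, C1 is one end of the alkene double bond. On the right-hand side, C1 is one end of the new bond C5-C1, and C6, the end of the new bond C9-C6, stands next to it.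

Two reaction energies within 1.0 kcal/mol of each other are too close to call; otherwise the more negative one is named as the lower; a reaction energy is, for both members, the difference between the separate, relaxed molecules of the two sides, left-hand side subtracted from right-hand side; only the medium changes; the reaction energies stay electronic and at B3LYP-D3(BJ)/def2-SVP; the four numbers rest on the structures optimised in the gas phase.

In the gas phase the reaction energy of the hydrogen member is -18.0 kcal/mol and that of the tert-butoxycarbonyl member -16.9 kcal/mol: the hydrogen member is lower in reaction energy by 1.1 kcal/mol.

Taken in a conductor-like polarizable continuum model of toluene, the reaction energy is -17.6 kcal/mol in the hydrogen member's case and -15.8 kcal/mol in the tert-butoxycarbonyl member's; the hydrogen member's reaction energy is the lower of the two, by 1.8 kcal/mol.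

The difference, the tert-butoxycarbonyl member's reaction energy less the hydrogen member's, is what a formal exchange would cost or give: the tert-butoxycarbonyl member's reaction forwards together with the hydrogen member's backwards.

As the medium changes, the hydrogen member's reaction energy shifts by +0.4 kcal/mol, the tert-butoxycarbonyl member's by +1.1 kcal/mol; the difference was +1.1 kcal/mol and becomes +1.8 kcal/mol: a change of 0.7 kcal/mol.

For 319 counted pairs from 277 reactions of the class, the median sizes are 0.9 kcal/mol for the shift of a reaction energy and 0.4 kcal/mol for the change of a difference; in eight pairs out of ten the change stays at 0.7 kcal/mol or less; ranking is possible in the gas phase for 233 pairs: in the conductor-like model of toluene the ranking comes out the same in 217, opposite in none, too close to call in 16; the pairs counted for the class include this pair.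

Given a further pair from this class, carry the difference in the gas phase over unchanged; eight times out of ten the difference in the conductor-like model of toluene lies within 0.7 kcal/mol of that; in 217 of the 233 ranked pairs the lower member stays the same; one reaction energy alone shifts by 0.9 kcal/mol in the median, at least double the 0.4 kcal/mol of a difference; what is measured is the change of medium, not the error of the continuum model.

This pair: a change of 0.7 kcal/mol in the difference, within the 0.7 kcal/mol that covers eight pairs in ten; and the hydrogen member keeps the lower reaction energy from the gas phase to the conductor-like model of toluene.

How often such an estimate holds was counted on some computed cases of the class; for further cases it may hold less often.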